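The step is drawn as `CC(C)C/[C:3](=[CH:5]/[CH-:8][N+:6]#[C:7]C)[CH3:1]>>CC(C)C[C:3](/[CH:5]=[CH:8]\[N:6]=[CH:7]\C)=[CH2:1]`. On the left, C3 carries the isobutyl group and the methyl carbon C1, and a double bond joins C3 to C5. C5 is bonded to C8, the carbon with the formal negative charge. C8 is bonded to N6, the nitrogen with the formal positive charge, and a triple bond joins N6 to C7, which carries a methyl group of its own. H1 is one of the three hydrogens on C1. The step drawn here, read from left to right, is a [1,6] shift of hydrogen from a methyl group, cis to the dipole on the far carbon of the vinyl group, to the nitrile carbon of a C-vinyl nitrile ylide, giving a 2-azatriene.

The drawn structures name the bonds at stake. H1-C7 forms and H1-C1 breaks. C1-C3 rises to a double bond, C3-C5 drops to a single bond, C5-C8 rises to a double bond, and N6-C7 drops to a double bond. The chain from C1 to C7 runs through C3, C5, C8 and N6, so H1 passes between the two ends of a six-atom chain. On the right, C7 carries the former H1 and its methyl group, C1 has become a methylene end, the isobutyl group still stands on C3, and the structure carries no formal charge. The drawing leaves open how high the barrier is, where the transition state lies, and how far the bond changes have come there.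

Two conventions apply to all that comes now. Here the level is B3LYP-D3(BJ)/def2-SVP in the gas phase, energies are told in electronic energy and a barrier is measured from the minimum at the reactant end of the path, save where something else is named. By bond order is meant the Wiberg bond order in the IAO basis.

The atoms to watch along the path are H1, C1 and C7, and the bonds are H1-C7 and H1-C1. Once 50% of the stretch of the path in which the bonds change lies behind, the electronic energy at B3LYP-D3(BJ)/def2-SVP in the gas phase has come to 9.7 kcal/mol above the minimum at the reactant end of the path; H1-C7 measures 1.60 Å (bond order 0.22), H1-C1 measures 1.18 Å (0.71).

Where does the transition state lie? The transition state lies at 59% of the stretch of the path in which the bonds change.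

How high does the path climb there? In the calculation the step has a 10.9 kcal/mol barrier in electronic energy above the minimum at the reactant end of the path at B3LYP-D3(BJ)/def2-SVP in the gas phase, and right beside it stands a 13.6 kcal/mol barrier in electronic energy above the minimum at the reactant end of the path at ωB97M-V/def2-TZVP//B3LYP-D3(BJ)/def2-SVP in the gas phase.

How far have the bond changes come at the transition state? Judged by how far the bond changes have come at the transition state, 43% on average (under 40% early, over 60% late), the transition state is central; the per cent of the stretch says where it lies on the way, which is another measure.

The next bonds to look at are H1-C1 and H1-C7. Once 99% of the stretch of the path in which the bonds change lies behind, the electronic energy at B3LYP-D3(BJ)/def2-SVP in the gas phase has come to 5.2 kcal/mol below the minimum at the reactant end of the path; H1-C7 measures 1.10 Å (bond order 0.87), H1-C1 measures 2.01 Å (0.04).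

From the point at 99% of that stretch the energy has 12.2 kcal/mol yet to fall to the minimum at the product end of the path. The calculation gives a -17.4 kcal/mol reaction energy in electronic energy between the minima at the two ends of the path at B3LYP-D3(BJ)/def2-SVP in the gas phase.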